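As drawn, `C[C:2]1=[CH:7]CC[CH:9]=[CH:5]1.COC(=O)[C:1]#[C:3]C(F)(F)F>>COC(=O)[C:1]1=[C:3](C(F)(F)F)[C@@H:9]2CC[C@H:7]1[C:2](C)=[CH:5]2` puts an ester group on C1 and a trifluoromethyl group on C3, the two carbons of the triple bond. The methyl group sits on C2, next to C7 in the six-membered ring of the other molecule. C7-C2 and C5-C9 are the double bonds of that ring, and C2-C5 joins them. Reading the two sides, C7-C1 and C9-C3 are the new bonds, so two bonds form and the reacting atoms make a ring of six atoms. C1-C3 drops to a double bond, C7-C2 and C5-C9 drop to single bonds, and C2-C5 rises to a double bond.

As drawn, from left to right, this step is a Diels-Alder reaction with an alkyne as the dienophile. Turning an acyl group about its bond to the alkyne carbon can give more than one saddle point, and only one of them is given here, so its barrier is not shown to be the lowest; in a check of twelve reactions of ester and ketone alkynes (b3lyp-d3bj with def2-svp, three starts each, one group turned) two or three were found, the next about as high as the lowest on ten.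

The forecaster reasoned that the ring would hold the diene in the shape needed for the cyclic transition state, at no conformational cost. It thought the methyl on C2 would raise the reactivity of the diene. The forecaster argued that the ester and the trifluoromethyl group would both pull down the energy of the alkyne's empty orbital. From that pairing one would expect a strong stabilising interaction at the transition state and a barrier clearly below that of an unactivated cycloaddition. For the overall step the forecaster judged that two strong new sigma bonds would outweigh some cost for the bicyclic frame and the lost conjugation of the ester with the triple bond, leaving the step downhill.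

So how high is the top of this climb? The setting, unless another is named: electronic energy, ωB97M-V/def2-TZVP//B3LYP-D3(BJ)/def2-SVP, the gas phase, with a barrier measured from the separated molecules. On that footing the calculation finds a 12.2 kcal/mol barrier above the separated molecules, in electronic energy at ωB97M-V/def2-TZVP//B3LYP-D3(BJ)/def2-SVP in the gas phase. The blind forecast of 16.0 kcal/mol for the barrier in electronic energy above the separated molecules at ωB97M-V/def2-TZVP//B3LYP-D3(BJ)/def2-SVP in the gas phase came out 3.8 kcal/mol too high.

A chemist planning a reaction will ask what that figure becomes in other kinds of energy. Zero-point energy comes in next, with a 13.2 kcal/mol barrier above the separated molecules, in electronic energy with zero-point energy at ωB97M-V/def2-TZVP//B3LYP-D3(BJ)/def2-SVP in the gas phase. Enthalpy then gives a 13.0 kcal/mol barrier above the separated molecules, in enthalpy at ωB97M-V/def2-TZVP//B3LYP-D3(BJ)/def2-SVP in the gas phase. Free energy is the next kind, with a 27.8 kcal/mol barrier above the separated molecules, in free energy (harmonic, 1 atm) at ωB97M-V/def2-TZVP//B3LYP-D3(BJ)/def2-SVP in the gas phase. At B3LYP-D3(BJ)/def2-SVP in the gas phase, free energy (harmonic, 1 atm) in place of electronic energy raises the barrier, counted from the separated molecules, by 15.6 kcal/mol. A different handling of the low modes gives a 28.0 kcal/mol barrier above the separated molecules, in free energy (low modes after Grimme, 1 atm) at ωB97M-V/def2-TZVP//B3LYP-D3(BJ)/def2-SVP in the gas phase.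

The standard state is the fixed concentration of each dissolved species to which a free energy is referred. Referred to the molar standard state, the harmonic treatment gives a 25.9 kcal/mol barrier above the separated molecules, in free energy (harmonic, 1 M) at ωB97M-V/def2-TZVP//B3LYP-D3(BJ)/def2-SVP in the gas phase. The low-mode treatment on that same standard state gives a 26.2 kcal/mol barrier above the separated molecules, in free energy (low modes after Grimme, 1 M) at ωB97M-V/def2-TZVP//B3LYP-D3(BJ)/def2-SVP in the gas phase.

Now keep the structures and swap the method. On the geometries optimised at B3LYP-D3(BJ)/def2-SVP, the saddle point's and those of the minima on both sides, the barrier in electronic energy above the separated molecules in the gas phase comes to 4.3 kcal/mol at B3LYP-D3(BJ)/def2-SVP, 9.0 kcal/mol at B3LYP-D3(BJ)/def2-TZVP, 9.5 kcal/mol at M06-2X/6-311+G(d,p), 7.3 kcal/mol at PBE0-D3(BJ)/def2-TZVP and 12.2 kcal/mol at ωB97M-V/def2-TZVP. For the first comparison, with B3LYP-D3(BJ)/def2-SVP as the reference, B3LYP-D3(BJ)/def2-TZVP//B3LYP-D3(BJ)/def2-SVP gives a barrier, counted from the separated molecules, that is 4.7 kcal/mol higher, in electronic energy in the gas phase. For the second, with B3LYP-D3(BJ)/def2-SVP as the reference, M06-2X/6-311+G(d,p)//B3LYP-D3(BJ)/def2-SVP gives a barrier, counted from the separated molecules, that is 5.2 kcal/mol higher, in electronic energy in the gas phase. And for the third, with B3LYP-D3(BJ)/def2-SVP as the reference, PBE0-D3(BJ)/def2-TZVP//B3LYP-D3(BJ)/def2-SVP gives a barrier, counted from the separated molecules, that is 3.0 kcal/mol higher, in electronic energy in the gas phase.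

That leaves the question of where the step leads. The path shows a reaction energy of -53.0 kcal/mol between the minima at the two ends of the path, in electronic energy at B3LYP-D3(BJ)/def2-SVP in the gas phase. The same path shows a reaction energy of -56.0 kcal/mol between the minima at the two ends of the path, in electronic energy at ωB97M-V/def2-TZVP//B3LYP-D3(BJ)/def2-SVP in the gas phase. The two sides show a reaction energy of -62.9 kcal/mol between the separate, relaxed molecules of the two sides, in electronic energy at ωB97M-V/def2-TZVP//B3LYP-D3(BJ)/def2-SVP in the gas phase. The blind forecast of -48.0 kcal/mol for the reaction energy in electronic energy between the separate, relaxed molecules of the two sides at ωB97M-V/def2-TZVP//B3LYP-D3(BJ)/def2-SVP in the gas phase came out 14.9 kcal/mol too high.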